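The ring of `COC(OC)[C:6]1=[C:8](C)[CH2:1][S:9](=O)(=O)[CH2:3]1` has five atoms. S9 carries two oxygens and is bonded to the methylene carbons C1 and C3, which bear no other group. C8 carries a methyl group and C6 a dimethoxymethyl group, and these two carbons share the double bond of the ring. Each group therefore stands on a carbon next to a methylene carbon, two bonds away from S9.

What has to change? C1-S9 and C3-S9 break, and S9 leaves with its two oxygens as `O=S=O`. C1-C8 and C6-C3 each rise to a double bond, while C8-C6 drops to a single bond, and that gives the diene `C=C(C)C(=C)C(OC)OC`.

What should this cost? The forecaster reasoned that both carbon-sulfur bonds must lengthen in one concerted event before the new conjugation is established. It judged that the two groups would lower that cost only slightly, since neither stands on a carbon that loses its bond to sulfur.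

And what should the whole step yield? The forecaster reasoned that conjugation and the opening of the ring would outweigh the loss of the two carbon-sulfur bonds. It expected the products to lie below the reactant in energy.

How high is the climb? The count needs a convention first: barriers are counted from the reactant at its lowest located minimum; unless something else is named they are given in electronic energy, in the gas phase, at ωB97M-V/def2-TZVP//B3LYP-D3(BJ)/def2-SVP. The calculation gives the extrusion a 34.1 kcal/mol barrier in electronic energy above the reactant at its lowest located minimum at ωB97M-V/def2-TZVP//B3LYP-D3(BJ)/def2-SVP in the gas phase. For the height of the saddle point, the blind forecast of 34.0 kcal/mol for the barrier in electronic energy above the reactant at its lowest located minimum at ωB97M-V/def2-TZVP//B3LYP-D3(BJ)/def2-SVP in the gas phase lies 0.1 kcal/mol under the calculated value and counts as a hit.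

Where do the two sides end up? Between the reactant and the separated products stands a reaction energy of 19.2 kcal/mol in electronic energy between the separate, relaxed molecules of the two sides at ωB97M-V/def2-TZVP//B3LYP-D3(BJ)/def2-SVP in the gas phase. The blind forecast of -6.0 kcal/mol for the reaction energy in electronic energy between the separate, relaxed molecules of the two sides at ωB97M-V/def2-TZVP//B3LYP-D3(BJ)/def2-SVP in the gas phase lies 25.2 kcal/mol under the calculated value.

Does the starting point of the count matter? A second zero is available in the first minimum of the path itself. From there the step shows a 34.1 kcal/mol barrier in electronic energy above the minimum at the reactant end of the path at ωB97M-V/def2-TZVP//B3LYP-D3(BJ)/def2-SVP in the gas phase.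

What does the choice of method do to the same geometries? With the saddle point and the minima on both sides kept as optimised at B3LYP-D3(BJ)/def2-SVP, the barrier in electronic energy above the reactant at its lowest located minimum in the gas phase comes to 19.6 kcal/mol at B3LYP-D3(BJ)/def2-SVP, 22.5 kcal/mol at B3LYP-D3(BJ)/6-31G(d), 32.8 kcal/mol at PBE0-D3(BJ)/def2-TZVP and 34.1 kcal/mol at ωB97M-V/def2-TZVP. Set against the level of the geometries, in electronic energy in the gas phase, the change from B3LYP-D3(BJ)/def2-SVP to B3LYP-D3(BJ)/6-31G(d)//B3LYP-D3(BJ)/def2-SVP raises the barrier, counted from the reactant at its lowest located minimum, by 2.9 kcal/mol. Likewise, in electronic energy in the gas phase, the change from B3LYP-D3(BJ)/def2-SVP to PBE0-D3(BJ)/def2-TZVP//B3LYP-D3(BJ)/def2-SVP raises the barrier, counted from the reactant at its lowest located minimum, by 13.2 kcal/mol.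

What remains is the surrounding continuum. Going from the gas phase to a conductor-like polarizable continuum model of acetonitrile at B3LYP-D3(BJ)/def2-SVP, in electronic energy, raises the barrier, counted from the reactant at its lowest located minimum, by 1.6 kcal/mol. Next, going from the gas phase to the SMD (solvation model based on density) continuum model of acetonitrile at B3LYP-D3(BJ)/def2-SVP, in electronic energy, raises the barrier, counted from the reactant at its lowest located minimum, by 1.6 kcal/mol. For the other solvent, going from the gas phase to a conductor-like polarizable continuum model of toluene at B3LYP-D3(BJ)/def2-SVP, in electronic energy, moves the barrier, counted from the reactant at its lowest located minimum, by 1.0 kcal/mol, which counts as about the same. The last of the four entries is this: going from the gas phase to the SMD (solvation model based on density) continuum model of toluene at B3LYP-D3(BJ)/def2-SVP, in electronic energy, moves the barrier, counted from the reactant at its lowest located minimum, by 1.0 kcal/mol, which counts as about the same.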